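Start with what the forecaster had on the desk: the two structures, the list of bonds that change, the level and the medium. It had no energy, no length and no bond order from the calculation. You get the same view now, so here is the step as drawn: `C[Si:1](C)(C)[O:8]/[CH:4]=[CH:2]\[C:9](CC#N)=[O:5]>>C[Si:1](C)(C)[O:5]/[C:9](CC#N)=[CH:2]\[CH:4]=[O:8]`.

As drawn, from left to right, this step is a 1,5-shift of a silyl group between the two oxygens of a silyl enol ether of a 1,3-dicarbonyl compound.

Read it atom by atom with me. On the left, Si1 is bonded to O8, O8 is bonded to C4, C4 is double-bonded to C2, C2 is bonded to C9, and C9 carries the ketone oxygen O5 and the cyanomethyl group. On the right, Si1 is bonded to O5. What has to happen? The O5-Si1 bond forms and the O8-Si1 bond breaks. In the same step C9-C2 rises to a double bond, C4-O8 rises to a double bond, O5-C9 drops to a single bond and C2-C4 drops to a single bond. So C4 ends up as an aldehyde carbon, and C9 ends up carrying the silylated oxygen.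

What could you reason from that alone? The forecaster assumed that O5 could reach the silicon without twisting the chain. The forecaster pictured a silicon with five neighbours and the two oxygens opposite each other. The forecaster reasoned that both sides were of one type, a silyl enol ether plus a carbonyl group, and it concluded that the step should be close to balanced in energy. A balanced transfer should have a nearly symmetric, central transition state. Both silicon-oxygen distances should be stretched, with the forming bond a little longer than the breaking one. The forecaster judged the height of the barrier from cyclic silyl shifts between oxygens.

Now to the calculation. How high is the climb? Note the convention for your energies: barriers are counted from the reactant at its lowest located minimum; unless something else is named they are given in enthalpy, in the gas phase, at PBE0-D3(BJ)/def2-SVP//B3LYP-D3(BJ)/def2-SVP. The calculation gives an 11.9 kcal/mol barrier in enthalpy above the reactant at its lowest located minimum at PBE0-D3(BJ)/def2-SVP//B3LYP-D3(BJ)/def2-SVP in the gas phase. The blind forecast of 22.0 kcal/mol for the barrier in enthalpy above the reactant at its lowest located minimum at PBE0-D3(BJ)/def2-SVP//B3LYP-D3(BJ)/def2-SVP in the gas phase came out 10.1 kcal/mol too high.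

Where do the two bonds at silicon stand? The path starts from O8-Si1 at 1.73 Å at the reactant end of the path and ends with O5-Si1 at 1.73 Å at the product end of the path. The saddle point has O5-Si1 at 1.98 Å at the transition state. The forecast of 2.08 Å for O5-Si1 came out 0.10 Å too long, which counts as a hit. For the other silicon-oxygen bond, the optimised structure has O8-Si1 at 1.96 Å. The forecast of 1.98 Å for O8-Si1 came out 0.02 Å too long, which counts as a hit.

How does charge sit on the three atoms of the transfer? The bond orders are of Wiberg's kind, in the IAO basis and the charges are IAO charges, at B3LYP-D3(BJ)/def2-SVP. You find O8 with a charge of -0.51 e at the reactant end of the path, beside O8 with a charge of -0.44 e at the transition state. For the other oxygen, you find O5 with a charge of -0.45 e at the reactant end of the path, beside O5 with a charge of -0.46 e at the transition state. The silicon shows Si1 with a charge of 1.29 e at the reactant end of the path, beside Si1 with a charge of 1.25 e at the transition state.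

How far has each bond come? At silicon, the saddle point has O5-Si1 with a bond order of 0.42 and O8-Si1 with a bond order of 0.44. Along the chain, you read C9-C2 with a bond order of 1.36 and C2-C4 with a bond order of 1.36. At the two carbon-oxygen bonds, you read C4-O8 with a bond order of 1.46 and O5-C9 with a bond order of 1.42. O5-Si1 stands at 60% of its change in bond order, and O8-Si1 stands at 38% of its change in bond order. On average the two forming and breaking bonds stand at 49% of their change in bond order. The blind forecast that the transition state would be central holds: this is a central transition state.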